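`Cl[C:1]1=[CH:3][CH:2]=[CH:8]C1.CNC(=O)[CH:9]=[CH2:6]`

Six atoms make the ring at the saddle point: C1, C3, C2, C8, C9, C6. I walk around it once. C1, C3, C2 and C8 come from the diene `ClC1=CC=CC1`. C9 and C6 come from the alkene `C=CC(=O)NC`. With labels the whole step is `Cl[C:1]1=[CH:3][CH:2]=[CH:8]C1.CNC(=O)[CH:9]=[CH2:6]>>CNC(=O)[C@@H:9]1[C@H:8]2C[C@:1](Cl)([CH:3]=[CH:2]2)[CH2:6]1`.

Now the bonds. C1-C6 forms. C8-C9 forms. These two new bonds close the ring. C1-C3 drops to a single bond. C2-C8 drops to a single bond. C6-C9 drops to a single bond. C3-C2 rises to a double bond. C1 carries the chlorine. C9 carries the amide group. The diene is s-cis, held so by its own five-membered ring. The approach is endo. The product is the bicycle `CNC(=O)[C@H]1C[C@@]2(Cl)C=C[C@@H]1C2`.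

That is the step as drawn. I need an energy now, and a convention for it. Here the level is B3LYP-D3(BJ)/def2-SVP in the gas phase and the energies are given in electronic energy, unless something else is named; a barrier is counted from the separated molecules. The saddle point and the minima on both sides were optimised at that level. Every other level is a single point on those structures.

How high is the barrier at the geometry's own level? The saddle point has a barrier of 8.0 kcal/mol in electronic energy above the separated molecules at B3LYP-D3(BJ)/def2-SVP in the gas phase. And the other side of the step? The product comes with a reaction energy of -29.0 kcal/mol in electronic energy between the separate, relaxed molecules of the two sides at B3LYP-D3(BJ)/def2-SVP in the gas phase.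

What does each other level make of the same step? By how much does each number differ? I take the basis set as my next move and keep the rest of the name. That yields a barrier of 12.4 kcal/mol in electronic energy above the separated molecules at B3LYP-D3(BJ)/def2-TZVP//B3LYP-D3(BJ)/def2-SVP in the gas phase. As a shift, going from B3LYP-D3(BJ)/def2-SVP to B3LYP-D3(BJ)/def2-TZVP//B3LYP-D3(BJ)/def2-SVP, in electronic energy in the gas phase, raises the barrier, counted from the separated molecules, by 4.4 kcal/mol. For the product I note a reaction energy of -21.9 kcal/mol in electronic energy between the separate, relaxed molecules of the two sides at B3LYP-D3(BJ)/def2-TZVP//B3LYP-D3(BJ)/def2-SVP in the gas phase.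

Next, another name with the triple-zeta basis. I find a barrier of 13.5 kcal/mol in electronic energy above the separated molecules at M06-2X/def2-TZVP//B3LYP-D3(BJ)/def2-SVP in the gas phase. Against the home level, going from B3LYP-D3(BJ)/def2-SVP to M06-2X/def2-TZVP//B3LYP-D3(BJ)/def2-SVP, in electronic energy in the gas phase, raises the barrier, counted from the separated molecules, by 5.5 kcal/mol. The product side has a reaction energy of -28.2 kcal/mol in electronic energy between the separate, relaxed molecules of the two sides at M06-2X/def2-TZVP//B3LYP-D3(BJ)/def2-SVP in the gas phase.

Back to the basis set of the geometry, with two further names. One of them returns a barrier of 12.2 kcal/mol in electronic energy above the separated molecules at ωB97X-D/def2-SVP//B3LYP-D3(BJ)/def2-SVP in the gas phase. Here going from B3LYP-D3(BJ)/def2-SVP to ωB97X-D/def2-SVP//B3LYP-D3(BJ)/def2-SVP, in electronic energy in the gas phase, raises the barrier, counted from the separated molecules, by 4.2 kcal/mol. Its product value is a reaction energy of -35.8 kcal/mol in electronic energy between the separate, relaxed molecules of the two sides at ωB97X-D/def2-SVP//B3LYP-D3(BJ)/def2-SVP in the gas phase.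

One level is left. Its single points put a barrier of 5.6 kcal/mol in electronic energy above the separated molecules at PBE0-D3(BJ)/def2-SVP//B3LYP-D3(BJ)/def2-SVP in the gas phase. Across the step it has a reaction energy of -38.7 kcal/mol in electronic energy between the separate, relaxed molecules of the two sides at PBE0-D3(BJ)/def2-SVP//B3LYP-D3(BJ)/def2-SVP in the gas phase. For the shift, going from B3LYP-D3(BJ)/def2-SVP to PBE0-D3(BJ)/def2-SVP//B3LYP-D3(BJ)/def2-SVP, in electronic energy in the gas phase, lowers the barrier, counted from the separated molecules, by 2.4 kcal/mol.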